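For the step `CC(C)/[CH:4]=[S+:9]/[O-:1].CC(=O)[C:2]#[CH:6]>>CC(=O)[C:2]1=[CH:6][C@H:4](C(C)C)[S:9][O:1]1`, which bonds change, and how high is its barrier in each setting of the calculation?

The bonds change in a ring of five atoms at the transition state: C4, S9 and O1 from one reactant, C2 and C6 from the other. One reactant is a sulfine: C4 carries a hydrogen and an isopropyl group and is doubly bonded to S9, and S9, with a positive formal charge, is singly bonded to O1, with a negative formal charge. The other reactant is a terminal alkyne: C6 carries a hydrogen, C2 carries an acetyl group, and a triple bond joins C2 and C6. The chain of C4, S9 and O1 has C4 and O1 as its ends, and the two carbons of the alkyne can meet those ends in two ways: C4 to C6 with O1 to C2, or C4 to C2 with O1 to C6. The reaction as drawn takes the way with C4 on the terminal carbon C6 and O1 on C2, the carbon that bears the acetyl group. Two bonds form, C4-C6 and O1-C2, and no bond breaks. C4-S9 drops to a single bond. C6-C2, triple as drawn, drops to a double bond. S9-O1 is drawn as a single bond on both sides of the arrow. All these changes belong to the same step. No bond of the isopropyl group or of the acetyl group stands among those that change. The product is drawn as a five-membered ring: O1 is bonded to C2, C2 to C6 by a double bond, C6 to C4, C4 to S9, and S9 back to O1. C4 is a stereocentre there, with its hydrogen, the isopropyl group, C6 and S9 as its four neighbours. S9 and O1 bear no formal charge in the product as drawn.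

No structure was relaxed in a solvent: each number there rests on single points at the gas-phase geometries and is set against the gas phase; energies are electronic, at B3LYP-D3(BJ)/def2-SVP, the barrier counted from the complex of the two partners; 0.5 kcal/mol or less counts as about the same. For this step the calculation finds a barrier of 14.9 kcal/mol in the gas phase. In the conductor-like model acetonitrile lowers the barrier by 0.6 kcal/mol and toluene lowers it by 0.2 kcal/mol: the second counts as about the same as in the gas phase. In SMD acetonitrile lowers the barrier by 1.6 kcal/mol and toluene lowers it by 1.0 kcal/mol. For acetonitrile SMD leaves the barrier 1.0 kcal/mol below the conductor-like model's, the larger of the two gaps between the models. The charges are IAO charges. The labelled atoms are C4, S9, O1, C2 and C6 as drawn, and at them C4-C6 and O1-C2 form, C4-S9 drops to a single bond and C6-C2 drops to a double bond. Signs aside, the labelled atoms bear 0.35 e less charge at the transition state than at the reactant end of the path. Take 100 steps computed alike whose labelled atoms bear over 0.10 e less charge, signs aside, at the transition state: acetonitrile in the conductor-like model lowers the barrier in 31 of them, leaves it about the same in 38 and raises it in 31; this step is among the 31 with the lower barrier; in SMD acetonitrile lowers this step's barrier. On the same geometries the more reliable ωB97M-V/def2-TZVP gives this step a gas-phase barrier of 22.8 kcal/mol.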